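What could the forecaster see, and what was hidden from it? It saw the reactant `CC(C)[C@H](N)COO` and the product `CC(C)C[C@H](N)OO`, the list of bonds that change, the method and the medium. It saw no energy, no distance and no bond order.

The drawn structures already say what has to happen. In `C[CH:6](C)[C@H:7](N)[CH2:8][O:2]O>>C[CH:6](C)[CH2:8][C@H:7](N)[O:2]O` the isopropyl carbon C6 leaves C7 and ends on C8, while the hydroperoxy oxygen O2 leaves C8 and ends on C7. C6-C8 forms and C7-O2 forms. C7-C6 breaks and C8-O2 breaks. The reacting atoms form a ring of four atoms at the saddle point, and C7 carries the amino group throughout.

From this the forecaster reasoned that both migrating groups would have to bridge C7 and C8 at once. It reasoned that parting a carbon-carbon single bond should be costly, and that the bridging arrangement should give poor overlap. The barrier was therefore expected to lie above those of ordinary organic steps. The forecaster thought that the nitrogen lone pair on the amino group would ease the cost somewhat, since C7 should become cation-like as C7-C6 stretches. It expected O2 to find its landing site on that same carbon, and it guessed that the stretched C7-C6 and the forming C7-O2 would be of like extent. The forecaster judged that the energies of reactant and product should differ only mildly, so that the transition state should lie in the middle of the path.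

What must be known first? The geometry of the saddle point. For the breaking carbon-carbon bond the optimised structures have a C7-C6 distance of 1.55 Å at the reactant end of the path and a C7-C6 distance of 2.33 Å at the transition state. On this length, the forecast of 2.10 Å for C7-C6 came out 0.23 Å too short. And how close has the oxygen come to its new carbon? The calculation finds a C7-O2 distance of 2.39 Å, against a C7-O2 distance of 1.45 Å at the product end of the path. The blind forecast of 2.00 Å for C7-O2 at the transition state came out 0.39 Å too short.

The other two bonds complete the ring: the saddle point shows a C6-C8 distance of 2.09 Å and a C8-O2 distance of 2.03 Å.

Distances alone leave open how far each bond has changed. A convention is needed here: by bond order is meant the Wiberg bond order in the IAO basis, by charge the IAO charge, at B3LYP-D3(BJ)/def2-SVP. With it, C7-C6 has made 76% of its change in bond order at the transition state, and C8-O2 has made 70% of its change in bond order. For the forming bonds, C6-C8 has made 41% of its change in bond order, and C7-O2 has made 9% of its change in bond order. Does the path have a sequence? Along the path C7-C6 changes before C7-O2, and along the path C8-O2 changes before C7-O2. The path runs in one stage. Where on the path does the saddle point then stand? On average the four forming and breaking bonds stand at 49% of their change in bond order at the transition state. As to its position, the blind forecast that the transition state would be central holds: the transition state is central.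

There remains the question of height, and an energy needs its frame: what follows is electronic energy at M06-2X/def2-TZVP on geometries from B3LYP-D3(BJ)/def2-SVP in the gas phase wherever nothing else is named, with each barrier counted from the minimum at the reactant end of the path. Between the two ends the computation yields a reaction energy in electronic energy between the minima at the two ends of the path at M06-2X/def2-TZVP//B3LYP-D3(BJ)/def2-SVP in the gas phase that comes to -4.5 kcal/mol. The climb to the four-membered saddle point comes out as a barrier of 91.8 kcal/mol in electronic energy above the minimum at the reactant end of the path at M06-2X/def2-TZVP//B3LYP-D3(BJ)/def2-SVP in the gas phase. Set against that number, the blind forecast of 48.0 kcal/mol for the barrier in electronic energy above the minimum at the reactant end of the path at M06-2X/def2-TZVP//B3LYP-D3(BJ)/def2-SVP in the gas phase came out 43.8 kcal/mol too low.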